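`C[N:7]=[N+:8]=[N-:9].C[C:1](C)=[CH2:3]`

Same alkene in both reactions, `[CH2:3]=[C:1](C)C`: C1 carries two methyl groups, and C3 is the methylene end. Same azide chain too, N7, N8 and N9 in a row. The one thing changed is the group on N7: a methyl group in `C[N:7]=[N+:8]=[N-:9]`, a 3-fluorophenyl ring in `[N-:9]=[N+:8]=[N:7]c1cccc(F)c1`, with its fluorine at the meta position. That group sits directly on a reacting atom, and N7 has to bond to C1, the carbon with the two methyl groups. The drawn product gives the rest: N7-C1 and N9-C3 form, C1-C3 and N7-N8 drop to single bonds, and a five-membered ring closes.

The forecaster reasoned that the filled orbital of the alkene would feed the empty orbital of the azide, and that the barrier should respond mostly to the electrophilicity of the azide at N9. The forecaster expected the aryl ring and its meta fluorine to pull electron density out of the azide and to lower that empty orbital. The methyl group was thought to be a mild donor that would gain less from this interaction. Against this, the forecaster expected the conjugated aryl azide to lose some delocalization on bending. The forecaster concluded that the electronic advantage would be partly cancelled but would still leave the 3-fluorophenyl member with the lower barrier, and that the gap would be what remained after that cancellation.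

Barriers are counted from the separated molecules; unless something else is named they are given in electronic energy, in the gas phase, at ωB97M-V/def2-TZVP//B3LYP-D3(BJ)/def2-SVP. The blind forecast that the 3-fluorophenyl member would have the lower barrier holds: the barrier in electronic energy above the separated molecules at ωB97M-V/def2-TZVP//B3LYP-D3(BJ)/def2-SVP in the gas phase for the 3-fluorophenyl member, 19.8 kcal/mol, is lower than that for the methyl member, 21.1 kcal/mol. On the size of the gap: the blind forecast of 1.5 kcal/mol for the gap by which the 3-fluorophenyl member would lie below the other, both barriers taken in electronic energy above the separated molecules at ωB97M-V/def2-TZVP//B3LYP-D3(BJ)/def2-SVP in the gas phase, came out 0.2 kcal/mol too large, which counts as a hit. Going from the methyl group to the 3-fluorophenyl ring on N7, the barrier in electronic energy above the separated molecules at ωB97M-V/def2-TZVP//B3LYP-D3(BJ)/def2-SVP in the gas phase of the 3-fluorophenyl member lies 1.3 kcal/mol below that of the methyl member. For a second look at the same pair, the barrier in electronic energy above the separated molecules at B3LYP-D3(BJ)/def2-SVP in the gas phase for the 3-fluorophenyl member, 13.1 kcal/mol, is lower than that for the methyl member, 14.8 kcal/mol.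

Now the transition states, each with the reacting atoms in a ring of five atoms. The changed group stands on N7. The bond to ask about next is N7-C1. N7-C1 at the transition state of the 3-fluorophenyl member, 2.26 Å, is longer than that bond at the transition state of the methyl member, 2.20 Å. Then the bond at the other end of the azide, N9-C3: N9-C3 at the transition state of the 3-fluorophenyl member, 2.06 Å, is shorter than that bond at the transition state of the methyl member, 2.12 Å. Within the methyl member, N7-C1 at the transition state of the methyl member, 2.20 Å, is longer than N9-C3, 2.12 Å. Within the 3-fluorophenyl member, N9-C3 at the transition state of the 3-fluorophenyl member, 2.06 Å, is shorter than N7-C1, 2.26 Å.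

For how far the bonds have come, by bond order is meant the Wiberg bond order in the IAO basis, at B3LYP-D3(BJ)/def2-SVP. The two members are about the same in the share of its change in bond order that N7-C1 has made and the share of its change in bond order that N9-C3 has made, all at the transition state. The transition state is early in both members.

Where the step ends: the reaction energy in electronic energy between the separate, relaxed molecules of the two sides at ωB97M-V/def2-TZVP//B3LYP-D3(BJ)/def2-SVP in the gas phase for the 3-fluorophenyl member, -28.6 kcal/mol, is higher than that for the methyl member, -31.1 kcal/mol.

Does the N7-C1 distance at the transition state go along with the barrier here?

In this pair the lower barrier in electronic energy above the separated molecules at ωB97M-V/def2-TZVP//B3LYP-D3(BJ)/def2-SVP in the gas phase goes with the longer N7-C1 distance at the transition state.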